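`Cl/[CH:4]=[CH:5]/[CH:8]=[CH2:6].COC(=O)[C:3](F)=[CH2:7]>>COC(=O)[C@@:3]1(F)[C@H:4](Cl)[CH:5]=[CH:8][CH2:6][CH2:7]1`

`Cl/[CH:4]=[CH:5]/[CH:8]=[CH2:6].COC(=O)[C:3](CO)=[CH2:7]>>COC(=O)[C@:3]1(CO)[C@@H:4](Cl)[CH:5]=[CH:8][CH2:6][CH2:7]1`

The two reactions drawn here belong to one class: read from left to right, each is a Diels-Alder reaction.

The single change between the two structures stands on C3 of the dienophile: the fluoro member has a fluorine atom there, the hydroxymethyl member a hydroxymethyl group. Everything else in the reactants is common to both. The diene is a chlorobutadiene, the chain of C4, C5, C8 and C6, with chlorine on C4 and a methylene end at C6. The dienophile is a methyl acrylate whose double bond joins C3 to the methylene end C7; C3 also bears the methoxycarbonyl group. In both reactions two bonds form, C6-C7 and C4-C3, and no bond breaks. C5-C4, C6-C8 and C7-C3 each drop to a single bond, and C8-C5 rises to a double bond. The changed group sits directly on a reacting atom, C3, which gains the new bond to C4 and keeps both of its substituents. Each product is a cyclohexene, a ring of six carbons running C3, C4, C5, C8, C6, C7, with its one ring double bond at C8-C5. C4 carries the chlorine atom, and C6 and C7 are methylene groups. C3 carries the methoxycarbonyl group beside the fluorine atom in the fluoro member and beside the hydroxymethyl group in the hydroxymethyl member.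

Both media use one set of geometries, optimised in the gas phase; all barriers here are electronic energies from one level, B3LYP-D3(BJ)/def2-SVP; no lower barrier is named where the two lie within 1.0 kcal/mol; for either member a barrier is the height above the separated molecules. In the gas phase the calculation gives 10.7 kcal/mol for the fluoro member and 9.2 kcal/mol for the hydroxymethyl member; the hydroxymethyl member's is the lower by 1.5 kcal/mol. The fluoro member's barrier stands at 10.8 kcal/mol and the hydroxymethyl member's at 9.6 kcal/mol in a conductor-like polarizable continuum model of acetonitrile; the hydroxymethyl member's is the lower by 1.2 kcal/mol. From the gas phase to the conductor-like model of acetonitrile the fluoro member's barrier moves by +0.1 kcal/mol and the hydroxymethyl member's by +0.4 kcal/mol; the gap between the two, counted as the hydroxymethyl member's barrier less the fluoro member's, changes from -1.5 kcal/mol to -1.2 kcal/mol, by 0.3 kcal/mol. Among 3,459 counted pairs that 3,704 reactions of the class form, the sizes of the moves have these medians: 0.8 kcal/mol for a barrier, 0.4 kcal/mol for a gap; for eight of ten gaps the move is 1.0 kcal/mol or less; counted over the 2,014 pairs whose gap is called in the gas phase: the same order in the conductor-like model of acetonitrile in 1,714, the other order in 3, too close to call in 297; this pair is one of those counted. As for a further pair of this class, carry the gap over from the gas phase to the conductor-like model of acetonitrile unchanged and allow 1.0 kcal/mol, which covers eight cases of ten; against a gap's 0.4 kcal/mol, a barrier's own median move is 0.8 kcal/mol: twice as much or more; what is counted is what the change of medium does to a pair's gap, not the error of the continuum model. The gap of this pair moves by 0.3 kcal/mol, which lies within the 1.0 kcal/mol that covers eight cases of ten; the pair's order holds: the hydroxymethyl member has the lower barrier in the gas phase and in the conductor-like model of acetonitrile.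

How often such an estimate holds was counted on some computed cases of the class; for further cases it may hold less often.

The gas-phase barriers are better taken from ωB97M-V/def2-TZVP, which on the same geometries gives 18.3 kcal/mol for the fluoro member and 16.8 kcal/mol for the hydroxymethyl member.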